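In acetaldehyde, `C[CH:7]=[O:1]`, the carbonyl carbon C7 carries a methyl group and one hydrogen and is doubly bonded to O1. In carbonic acid, `O[C:4](O)=[O:9]`, the carbon C4 carries two hydroxyl groups and is doubly bonded to O9. The product `C[CH:7]1[O:9][C:4](O)(O)[O:1]1` is a ring of four atoms in which carbon and oxygen alternate: C7, O9, C4 and O1. C7 keeps its methyl group and its hydrogen, and C4 keeps both hydroxyl groups.

Reading reactants against product gives the bonds that change. C7-O9 forms. O1-C4 forms. C7-O1 drops to a single bond, and C4-O9 drops to a single bond. The two carbonyl groups thus join carbon to oxygen at both ends, and the reacting atoms of the transition state form a ring of four atoms. No hydrogen moves and no group leaves; every atom of the two partners is found again in the product.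

The drawn structures leave several questions open. Does the ring close in a single passage over one saddle point, or does a species with only one new bond lie on the way? Where on the path does the transition state stand? How long are the two new bonds near the top, and how long at the end of the stretch? How high is the barrier?

Two conventions are needed for the answers. For the bonds, bond orders are Wiberg bond orders in the IAO basis. For the energies, barriers are counted from the complex of the two partners; unless something else is named they are given in electronic energy, in the gas phase, at B3LYP-D3(BJ)/def2-SVP.

On the question of an intermediate the calculation finds that the path runs in one stage. As for the saddle point, the transition state lies at 53% of the stretch of the path in which the bonds change, and judged by how far the bond changes have come, the transition state is central.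

The place to inspect is therefore the middle of the stretch, where the four ring atoms face one another and both new contacts can be read side by side. The calculation finds that 51% into the stretch of the path in which the bonds change, the electronic energy at B3LYP-D3(BJ)/def2-SVP in the gas phase stands at 55.1 kcal/mol above the complex of the two partners; C7-O9 is 1.71 Å long (bond order 0.50), O1-C4 is 1.96 Å long (0.26).

The top of the path lies close by. For the height the calculation gives a barrier of 55.2 kcal/mol in electronic energy above the complex of the two partners at B3LYP-D3(BJ)/def2-SVP in the gas phase. With energies recomputed on the same geometries it gives a barrier of 51.4 kcal/mol in electronic energy above the complex of the two partners at ωB97M-V/def2-TZVP//B3LYP-D3(BJ)/def2-SVP in the gas phase.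

Each new bond also has its own midpoint on the path. According to the calculation, C7-O9 reaches half of its change at 49% of the stretch of the path in which the bonds change. For the other ring bond, O1-C4 reaches half of its change at 64% of that stretch.

What remains is the product end, where the lengths of the two ring bonds and the energy of the closed ring relative to the starting complex are the things to read. There the calculation finds that 99% into the stretch of the path in which the bonds change, the electronic energy at B3LYP-D3(BJ)/def2-SVP in the gas phase stands at 33.9 kcal/mol above the complex of the two partners; C7-O9 is 1.44 Å long (bond order 0.90), O1-C4 is 1.53 Å long (0.80).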